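Start with what the drawing gives you: `CO[C:6](=[CH2:8])[O:7][CH2:9]/[CH:3]=[CH:5]/Oc1ccccc1>>CO[C:6]([CH2:8][C@@H:5](Oc1ccccc1)[CH:3]=[CH2:9])=[O:7]`. What sits on the reacting atoms? C6 carries a methoxy group, is joined to O7, and has its double bond to the methylene end C8. O7 links on to the methylene C9, and C9 is joined to C3. C3 is double-bonded to C5, and C5 carries a phenoxy group. On the right-hand side, C5 still carries that phenoxy group, now with C8 bonded to it, and C6 has become an ester carbon.

What has to change? C8-C5 forms and O7-C9 breaks. C6-O7 rises to a double bond, and so does C9-C3. C8-C6 drops to a single bond, and so does C3-C5. At the transition state the reacting atoms C8, C6, O7, C9, C3 and C5 form a ring of six atoms, and its shape is a boat. As drawn, from left to right, this step is a Claisen-type [3,3]-sigmatropic rearrangement of an allyl vinyl or allyl aryl ether, sulfide or amine.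

So how high is the barrier of this step? What becomes of that number when you change the kind of energy? And what becomes of it when you change the level?

One convention, then: unless the sentence names something else, read every energy as electronic energy at ωB97M-V/def2-TZVP on geometries from B3LYP-D3(BJ)/def2-SVP in the gas phase and every barrier as measured from the reactant at its lowest located minimum. On that footing, the step has a 24.9 kcal/mol barrier in electronic energy above the reactant at its lowest located minimum at ωB97M-V/def2-TZVP//B3LYP-D3(BJ)/def2-SVP in the gas phase.

Now walk through the kinds of energy. Take in the zero-point energy, and the step shows a 23.2 kcal/mol barrier in electronic energy with zero-point energy above the reactant at its lowest located minimum at ωB97M-V/def2-TZVP//B3LYP-D3(BJ)/def2-SVP in the gas phase. Pass to enthalpy, and you read a 23.1 kcal/mol barrier in enthalpy above the reactant at its lowest located minimum at ωB97M-V/def2-TZVP//B3LYP-D3(BJ)/def2-SVP in the gas phase.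

The free energy of activation is the gap in Gibbs free energy between the transition state and the reactant, the quantity that enters the rate expression of transition-state theory. For this step the calculation puts it at a 24.2 kcal/mol barrier in free energy (harmonic, 1 atm) above the reactant at its lowest located minimum at ωB97M-V/def2-TZVP//B3LYP-D3(BJ)/def2-SVP in the gas phase. Change the treatment of the low modes, and you have a 23.6 kcal/mol barrier in free energy (low modes after Grimme, 1 atm) above the reactant at its lowest located minimum at ωB97M-V/def2-TZVP//B3LYP-D3(BJ)/def2-SVP in the gas phase. What about the standard state? The harmonic treatment gives a 24.2 kcal/mol barrier in free energy (harmonic, 1 M) above the reactant at its lowest located minimum at ωB97M-V/def2-TZVP//B3LYP-D3(BJ)/def2-SVP in the gas phase, and the low-mode treatment gives a 23.6 kcal/mol barrier in free energy (low modes after Grimme, 1 M) above the reactant at its lowest located minimum at ωB97M-V/def2-TZVP//B3LYP-D3(BJ)/def2-SVP in the gas phase.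

What does this walk look like at the level of the geometries? At B3LYP-D3(BJ)/def2-SVP in the gas phase, enthalpy in place of electronic energy lowers the barrier, counted from the reactant at its lowest located minimum, by 1.8 kcal/mol. And for free energy? At B3LYP-D3(BJ)/def2-SVP in the gas phase, free energy (harmonic, 1 atm) in place of electronic energy moves the barrier, counted from the reactant at its lowest located minimum, by 0.7 kcal/mol: the two values count as about the same.

Now keep the geometries and swap only the level: one set of structures, the saddle point and the minima on both sides as optimised at B3LYP-D3(BJ)/def2-SVP, gives a barrier in electronic energy above the reactant at its lowest located minimum in the gas phase of 18.5 kcal/mol at B3LYP-D3(BJ)/def2-SVP, 17.2 kcal/mol at B3LYP-D3(BJ)/6-31G(d), 17.0 kcal/mol at B3LYP-D3(BJ)/def2-TZVP and 24.9 kcal/mol at ωB97M-V/def2-TZVP. How does each shift read against the geometry's own level? In electronic energy in the gas phase, the change from B3LYP-D3(BJ)/def2-SVP to B3LYP-D3(BJ)/6-31G(d)//B3LYP-D3(BJ)/def2-SVP lowers the barrier, counted from the reactant at its lowest located minimum, by 1.3 kcal/mol. Next to it, in electronic energy in the gas phase, the change from B3LYP-D3(BJ)/def2-SVP to B3LYP-D3(BJ)/def2-TZVP//B3LYP-D3(BJ)/def2-SVP lowers the barrier, counted from the reactant at its lowest located minimum, by 1.5 kcal/mol.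

Where does the step lead? The step has a reaction energy that comes to -31.4 kcal/mol in electronic energy between the minima at the two ends of the path at B3LYP-D3(BJ)/def2-SVP in the gas phase. It also has a reaction energy that comes to -33.4 kcal/mol in electronic energy between the minima at the two ends of the path at ωB97M-V/def2-TZVP//B3LYP-D3(BJ)/def2-SVP in the gas phase.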